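What has to happen to the atoms in `CO[C:7](C)=[C:4]=O.FC(F)[CH:1]=[O:8]>>CO[C@@:7]1(C)[C:4](=O)[O:8][C@H:1]1C(F)F`, and how high is the barrier on the way?

Start with the bonds. Two bonds have to be made: C7-C1 and C4-O8. Nothing breaks outright. C7-C4 drops to a single bond, and C1-O8 drops to a single bond.

Now read the two partners one at a time. One partner is a ketene: C7 carries a methoxy group and a methyl group and is doubly bonded to C4, and C4 is doubly bonded in turn to its own oxygen. So C4 has two neighbours, and both of its bonds are double. The other partner is difluoroacetaldehyde: C1 carries one hydrogen and a difluoromethyl group and is doubly bonded to O8, and O8 has no other neighbour.

Next, count neighbours. C7 has three in the ketene and four in the product: the methoxy oxygen, the methyl carbon, C4 and C1. C1 has three in the aldehyde and four in the product: its hydrogen, the difluoromethyl carbon, O8 and C7. C4 has two in the ketene and three in the product, and it keeps the double bond to its own oxygen. O8 has one in the aldehyde and two in the product.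

Follow the new connections around: C7 is joined to C1, C1 to O8, O8 to C4, and C4 back to C7, so the product as drawn is a four-membered ring of three carbons and one oxygen, a beta-lactone. C4 now bears its carbonyl oxygen and O8, which makes an ester group inside the ring. The product is drawn with a defined configuration at C7 and at C1. Every atom of the two partners ends up in this one product, and nothing leaves.

What remains is the height of the barrier on the way there.

No structure was relaxed in a solvent: each number there rests on single points at the gas-phase geometries and is set against the gas phase; energies are electronic, at B3LYP-D3(BJ)/def2-SVP, the barrier counted from the complex of the two partners; 0.5 kcal/mol or less counts as about the same.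

For this step the calculation finds a barrier of 23.2 kcal/mol in the gas phase.

Acetonitrile lowers the barrier by 1.1 kcal/mol in the conductor-like model and lowers it by 1.1 kcal/mol in SMD.

C1 carries the difluoromethyl group on both sides of the arrow.

Toluene lowers the barrier by 0.6 kcal/mol in the conductor-like model and lowers it by 0.4 kcal/mol in SMD: the second counts as about the same as in the gas phase.

Between the two solvents in the conductor-like model the barrier differs by 0.5 kcal/mol, which counts as about the same.

The methoxy group stays on C7 on both sides of the arrow.

Charges are IAO charges.

The labelled atoms are C7, C4, C1 and O8 as drawn: C7-C1 and C4-O8 form, while C7-C4 and C1-O8 each drop to a single bond.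

Signs aside, the labelled atoms bear 0.25 e more charge at the transition state than at the reactant end of the path.

In every 100 steps computed alike whose labelled atoms bear over 0.10 e more charge, signs aside, at the transition state, acetonitrile in the conductor-like model lowers the barrier in 64, raises it in 15 and leaves it about the same in 21: this step belongs to the 64 with the lower barrier; in SMD acetonitrile lowers this step's barrier.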